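`CCO[C:7](/[CH:6]=[CH:1]\[CH:3]=[CH:4]\C)=[C:5]=O`

Which bonds are made and broken around C5-C4 in `CCO[C:7](/[CH:6]=[CH:1]\[CH:3]=[CH:4]\C)=[C:5]=O>>CCO[C:7]1=[CH:6][CH:1]=[CH:3][C@H:4](C)[C:5]1=O`?

The step drawn here, read from left to right, is a six-electron ring closure of a dienylketene to a cyclohexa-2,4-dienone.

C5-C4 is the new bond, the one bond the drawing adds, and no pair of atoms comes apart. On the left stands an open chain. C5 is the ketene carbon, double-bonded to its oxygen and to C7. C7 carries an ethoxy group and a single bond to C6. C6-C1 is a double bond, C1-C3 is a single bond and C3-C4 is a double bond. C4 carries a methyl group and one hydrogen. On the right stands a six-membered carbon ring with a ketone group. To reach it, C5-C7 drops to a single bond, C6-C1 drops to a single bond and C3-C4 drops to a single bond, and C7-C6 rises to a double bond and C1-C3 rises to a double bond. C5 is now the ketone carbon of the ring, bonded to C7 and C4. C7 bears the ethoxy group on the ring. C4 bears the methyl group and one hydrogen, and it is drawn as a stereocentre with one defined configuration.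

The geometries come from B3LYP-D3(BJ)/def2-SVP and stay the same at both levels; the energies are electronic, in the gas phase; each reaction energy is taken between the reactant and the product, each at its lowest located minimum. The reaction energy of this step is -35.8 kcal/mol at B3LYP-D3(BJ)/def2-SVP, -32.8 kcal/mol at B3LYP-D3(BJ)/def2-TZVP: the reaction energy shifts by +3.0 kcal/mol. Over 127 counted steps of this class, the median shift is +3.3 kcal/mol and eight of ten fall between +2.5 kcal/mol and +4.2 kcal/mol; this step is among those counted and lies inside that span. Given a further step of the class, the estimate of the reaction energy at B3LYP-D3(BJ)/def2-TZVP is the value at B3LYP-D3(BJ)/def2-SVP plus 3.3 kcal/mol; the margin is 0.9 kcal/mol (how far the span above reaches from its median); what the margin covers is the shift's spread among the counted steps, not the error of either level. On this step: -35.8 kcal/mol plus 3.3 kcal/mol gives -32.5 kcal/mol, where B3LYP-D3(BJ)/def2-TZVP gives -32.8 kcal/mol, 0.3 kcal/mol away, inside the margin.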